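We put the drawing on the board, `Fc1cc(F)cc([S@:3](=[O:7])[S:8][CH2:2]c2ccccc2)c1>>Fc1cc(F)cc([S:3][OH:7])c1.c1ccc([CH:2]=[S:8])cc1`, and begin with what sits on the reacting atoms. S3 carries O7 and a difluorophenyl ring, and it is joined to S8. S8 is joined to C2, and C2 bears a phenyl ring and H2.

As drawn, from left to right, this step is a syn elimination of a thiosulfinate over five centres, giving a thiocarbonyl compound and a sulfenic acid.

Reading across the arrow, H2-O7 forms, H2-C2 breaks and S8-S3 breaks. C2-S8 rises to a double bond, and S3-O7 drops to a single bond. As we talk through these bonds, by bond order is meant the Wiberg bond order in the IAO basis, by charge the IAO charge, at B3LYP-D3(BJ)/def2-SVP.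

What can we say from the structures alone, with no calculation on the board yet? The forecaster reasoned that the sulfur-sulfur bond would be weak and cheap to stretch. It expected the new carbon-sulfur double bond to gain conjugation with the phenyl ring on C2. It reasoned that the benzylic position would make H2 comparatively acidic toward O7. The forecaster thought that the difluorophenyl group on S3 would slightly dull the basicity of O7, and that it would also stabilise the negative character building on the sulfenic acid fragment. The forecaster guessed a free-energy barrier from that balance. The forecaster argued that the carbon-hydrogen bond would have to loosen largely before O7 could commit to H2. It expected H2-C2 to stand further along than H2-O7 at the transition state. It guessed a length for each of these two bonds.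

Now to the saddle point itself. We begin from H2-C2 at 1.10 Å at the reactant end of the path and S8-S3 at 2.19 Å. The optimised structure then has 1.27 Å for H2-O7 and 1.34 Å for H2-C2 and 2.58 Å for S8-S3 at the transition state. Take the oxygen end of the path of H2: the forecast of 1.22 Å for H2-O7 came out 0.05 Å too short, which counts as a hit. The forecast of 1.36 Å for H2-C2 came out 0.02 Å too long, which counts as a hit.

How far has each bond come? H2-O7 has made 49% of its change in bond order, and H2-C2 has made 50% of its change in bond order. S8-S3 has made 48% of its change in bond order. The blind forecast that H2-C2 would be further along than H2-O7 at the transition state does not hold: at the transition state, H2-C2 and H2-O7 are about equally far along. For the two breaking bonds, at the transition state, H2-C2 and S8-S3 are about equally far along. We also note a bond order of 1.31 for C2-S8 at the transition state and a synchronicity of 0.98 at the transition state. The transition state is central. Around the C2-S8 link we read an angle H2-C2-S8-S3 of -3° at the transition state.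

What moves as the system crosses the saddle point? The calculation has a single imaginary frequency of 1196i cm-1. H2-O7 makes up 50% of the stretching of the three forming and breaking bonds in the imaginary mode, and H2-C2 makes up 50% of the stretching of the three forming and breaking bonds in the imaginary mode. S8-S3 makes up 0% of the stretching of the three forming and breaking bonds in the imaginary mode.

Now for the height of the climb. The setting, unless another is named: free energy (low modes after Grimme, 1 M), ωB97M-V/def2-TZVP//B3LYP-D3(BJ)/def2-SVP, the gas phase, with a barrier measured from the minimum at the reactant end of the path. With the saddle point and the minima on both sides kept as optimised at B3LYP-D3(BJ)/def2-SVP, the barrier in free energy (low modes after Grimme, 1 M) above the minimum at the reactant end of the path in the gas phase comes to 11.2 kcal/mol at B3LYP-D3(BJ)/def2-SVP, 11.5 kcal/mol at PBE0-D3(BJ)/def2-SVP, 18.1 kcal/mol at ωB97X-D/6-311+G(d,p), 15.1 kcal/mol at ωB97X-D/def2-SVP and 23.2 kcal/mol at ωB97M-V/def2-TZVP. The blind forecast of 27.0 kcal/mol for the barrier in free energy (low modes after Grimme, 1 M) above the minimum at the reactant end of the path at ωB97M-V/def2-TZVP//B3LYP-D3(BJ)/def2-SVP in the gas phase came out 3.8 kcal/mol too high.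

And the medium? The barrier, counted from the reactant at its lowest located minimum, moves by 0.0 kcal/mol on the way from the gas phase into the SMD (solvation model based on density) continuum model of acetonitrile, at B3LYP-D3(BJ)/def2-SVP, in electronic energy: the two values count as about the same.

Where does the step end? The path closes with a reaction energy of 4.8 kcal/mol in free energy (low modes after Grimme, 1 M) between the minima at the two ends of the path at ωB97M-V/def2-TZVP//B3LYP-D3(BJ)/def2-SVP in the gas phase.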